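In `Fc1cc(F)cc([C@@H:7]([CH:3]=[CH2:8])[S:2][C:6]#[N:1])c1>>Fc1cc(F)cc(/[CH:7]=[CH:3]/[CH2:8][N:1]=[C:6]=[S:2])c1`, the carbon C7 is a stereogenic centre. It bears one hydrogen, a phenyl ring with fluorine at both positions meta to C7, the sulfur S2 and the vinyl group of C3 and C8. S2 carries the cyano group, in which C6 is triply bonded to N1. C3 bears one hydrogen, and C8 is an unsubstituted methylene end. The reactant is an open chain running N1, C6, S2, C7, C3, C8, with its two ends, N1 and C8, unconnected. At the transition state these six atoms form a ring. Across that ring the new bond N1-C8 forms and S2-C7 breaks. In the same step C3-C8 drops to a single bond, C7-C3 rises to a double bond, C6-S2 rises to a double bond, and N1-C6 goes from a triple to a double bond. In the product, C8 carries the isothiocyanate group through N1, the new double bond at C7 has the (E) form, and C7 is no longer a stereogenic centre.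

For this reaction's class there is a card (the numbers of one class's reactions, counted together), made from 35 reactions that we computed ourselves; as drawn, each is a [3,3]-sigmatropic rearrangement of an allylic cyanate or thiocyanate to an isocyanate or isothiocyanate; without exception they start from an allyl thiocyanate; the card takes, of each reaction, the path that forms the new stereogenic double bond in the (E) form. Electronic energies throughout, at ωB97M-V/def2-TZVP//B3LYP-D3(BJ)/def2-SVP in the gas phase; barriers are measured from the minimum at the reactant end of the path. The barriers on the card centre on a median of 22.8 kcal/mol and, for eight of ten, stay between 22.5 kcal/mol and 25.4 kcal/mol. With each member left out in turn, the median of the others misses its barrier by 1.0 kcal/mol on the mean and comes within two kcal/mol for 74% of them. The other members' median gives this reaction 22.8 kcal/mol. This reaction's calculated barrier is 22.8 kcal/mol. Against the card's middle eight tenths this barrier lies inside the span. The estimate meets the calculated barrier to the tenth; the card's mean error is 1.0 kcal/mol. At the saddle point, N1-C8 spans 2.16 Å to 2.25 Å over the card's middle eight tenths, is estimated at 2.24 Å and calculated at 2.24 Å; S2-C7 spans 2.60 Å to 2.69 Å over the card's middle eight tenths, is estimated at 2.65 Å and calculated at 2.65 Å.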